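The bonds to be made and broken can be read from the drawing, so keep it in front of you: `CC(=O)/[CH:7]=[N+:1](\C)[CH2-:4].C[C:9]#[C:2]C(F)F>>CC(=O)[C@H:7]1[N:1](C)[CH2:4][C:9](C)=[C:2]1C(F)F`. As drawn, from left to right, this step is a 1,3-dipolar cycloaddition of an azomethine ylide to an alkyne. What has to be made? C7-C2 forms, and C4-C9 forms. What has to be broken? No pair of atoms comes apart as drawn: C2-C9, the triple bond of the alkyne, drops to a double bond, and the double bond between C7 and N1 drops to a single bond. Now look at what sits at the reacting atoms. In the ylide, C7 carries one hydrogen and an acetyl group, N1 carries a methyl group and the formal positive charge, and C4 is a methylene end with the formal negative charge. In the alkyne, C9 carries a methyl group and C2 a difluoromethyl group. What do you get? The product is a neutral five-membered ring closed through the two new bonds, with its one double bond between C2 and C9, and with C7 now a stereocentre. The geometries come from B3LYP-D3(BJ)/def2-SVP; the barriers, electronic energies in the gas phase, count from the complex of the two partners. The barrier of this step: 9.1 kcal/mol at B3LYP-D3(BJ)/def2-SVP; 9.8 kcal/mol at ωB97M-V/def2-TZVP; the move, +0.7 kcal/mol. The moves of 37 steps computed alike in its class have the median +0.9 kcal/mol; eight of ten are found in the span from -0.1 kcal/mol to +1.5 kcal/mol: this step lies inside that span. A median move of +0.9 kcal/mol is less than the scatter around it: the allowance counts for more than the median; for a next step computed alike expect the barrier at ωB97M-V/def2-TZVP within 1.0 kcal/mol of its barrier at B3LYP-D3(BJ)/def2-SVP plus the class's median: among the steps counted the allowance covered eight of ten or more. This step's own two misses: 0.7 kcal/mol with nothing added, 0.2 kcal/mol with the median added (10.0 kcal/mol against 9.8 kcal/mol); the second is within the allowance. This step belongs to the 37 steps counted.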